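`O=[S:6]1(=O)[CH2:1][C:3](Br)=[C:7](C(F)(F)F)[CH2:4]1>>O=[S:6]=O.FC(F)(F)[C:7]([C:3](Br)=[CH2:1])=[CH2:4]`

`O=[S:6]1(=O)[CH2:1][C:3](c2cc(F)cc(F)c2)=[C:7](C(F)(F)F)[CH2:4]1>>O=[S:6]=O.Fc1cc(F)cc([C:3](=[CH2:1])[C:7](C(F)(F)F)=[CH2:4])c1`

One class holds both reactions shown: taken from left to right as drawn, either one is a cheletropic loss of sulfur dioxide from a 3-sulfolene to a diene.

The single change between the two structures is the group on C3: a bromine atom in the bromo member, and in the 3,5-difluorophenyl member a 3,5-difluorophenyl ring bound to C3 through a ring carbon. On the left-hand side each reaction has one molecule, a five-membered ring of S6, C1, C3, C7 and C4. S6 bears two oxygen atoms, C1 and C4 are methylene carbons attached to S6, C3 and C7 are joined by the ring's double bond, and C7 carries a trifluoromethyl group. On the right-hand side each reaction has two molecules: sulfur dioxide, which contains S6, and an open-chain diene with the carbon chain C1, C3, C7, C4. The same bonds change in both members. C1-S6 and C4-S6 break, and the ring is gone. C1-C3 rises to a double bond. C7-C4 rises to a double bond. C3-C7 drops to a single bond. The changed group stands directly on C3 on each side. That atom is an end of C1-C3 and of C3-C7, and on the left-hand side it stands next to C1, a carbon bonded to S6. On the right-hand side C3 is an inner carbon of the diene, with C1 as a methylene end.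

Only the medium changes; the reaction energies stay electronic and at B3LYP-D3(BJ)/def2-SVP; in the solvent model no structure is relaxed again: reactants and products stand as optimised in the gas phase; both reaction energies are defined alike: the difference between the separate, relaxed molecules of the two sides, with the left-hand side subtracted; a difference of 1.0 kcal/mol or less is too close to call; above that, the lower reaction energy is the more negative or less positive one.

The bromo member's reaction energy in the gas phase amounts to 4.4 kcal/mol, the 3,5-difluorophenyl member's to 7.2 kcal/mol; the bromo member's reaction energy is the lower of the two, by 2.8 kcal/mol.

In a conductor-like polarizable continuum model of toluene the reaction energy of the bromo member is 6.2 kcal/mol and that of the 3,5-difluorophenyl member 9.4 kcal/mol: a difference of 3.2 kcal/mol, and the bromo member lies lower.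

On paper, the 3,5-difluorophenyl member's reaction forwards and the bromo member's backwards add up to an exchange, whose energy is the 3,5-difluorophenyl member's reaction energy less the bromo member's.

On going from the gas phase to the conductor-like model of toluene the reaction energy of the bromo member shifts by +1.8 kcal/mol, the one of the 3,5-difluorophenyl member by +2.2 kcal/mol; that takes the difference from +2.8 kcal/mol to +3.2 kcal/mol: a change of 0.4 kcal/mol.

For this class the count runs over 365 pairs, which draw on 285 reactions: the median shift of a reaction energy is 1.7 kcal/mol in size, the median change of a difference 0.2 kcal/mol; eight in ten differences change by 0.5 kcal/mol or less; ranking is possible in the gas phase for 269 pairs: in the conductor-like model of toluene the ranking comes out the same in 262, opposite in none, too close to call in 7; this pair was itself counted.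

In the case of one more pair from this class, take the difference as it stands in the gas phase and use that value in the conductor-like model of toluene: eight pairs out of ten stay within 0.5 kcal/mol; of the 269 ranked pairs the ranking survives in 262; one reaction energy alone shifts by 1.7 kcal/mol in the median, at least double the 0.2 kcal/mol of a difference; the 0.5 kcal/mol reflects how the differences scatter, not how accurate the continuum model is.

Carried over unchanged, this pair's difference would be off by 0.4 kcal/mol, within the 0.5 kcal/mol allowed; and the bromo member keeps the lower reaction energy from the gas phase to the conductor-like model of toluene.

How often such an estimate holds was counted on some computed cases of the class; for further cases it may hold less often.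

A basis as small as def2-SVP describes oxidised sulfur poorly. With the geometries unchanged, a better level, ωB97M-V/def2-TZVP, gives gas-phase reaction energies of +13.7 kcal/mol for the bromo member and +15.7 kcal/mol for the 3,5-difluorophenyl member.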